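The reaction `C[C:8](=O)[C@H:7](N)/[CH:4]=[CH:9]\C>>C[C:8](=O)[C@@H:9](C)/[CH:4]=[CH:7]\N` needs one bond made and one bond broken: C8-C9 has to form and C7-C8 has to break. By its class are meant the steps of two public data sets, computed anew, that share its pattern of bonds formed, broken and changed in order between the same elements.

The reactant is an open-chain amino ketone with no ring in it. C8 is the carbonyl carbon of an acetyl group: it carries a methyl group and a doubly bonded oxygen, and its remaining bond runs to C7. C7 is a stereocentre as drawn and bears four different things: the amino group, one hydrogen, the acetyl carbon C8 and the alkene carbon C4. C4 carries one hydrogen and is doubly bonded to C9. C9 carries one hydrogen and a methyl group, and the double bond is drawn cis, with C7 and that methyl group on the same side. Neither structure has a formal charge on any atom. The amino group stays on C7, the methyl group stays on C9, and the oxygen stays on C8. The acetyl group is the unit that travels: C8 leaves C7 and lands on C9, the other end of the three-carbon chain C7, C4, C9. At the saddle point the reacting atoms C8, C7, C4 and C9 form a ring of four atoms. C7-C4 rises to a double bond and C4-C9 drops to a single bond. The product is an enamine with a new stereocentre at C9, which now bears the acetyl group, the methyl group, one hydrogen and C4, while C7 now bears the amino group and one hydrogen on the new double bond, again drawn cis.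

Barriers from the minimum at the reactant end of the path, in electronic energy, in the gas phase, on geometries optimised at B3LYP-D3(BJ)/def2-SVP. Between B3LYP/def2-SVP and B3LYP-D3(BJ)/def2-SVP this step's barrier moves by -0.2 kcal/mol: from 53.2 kcal/mol to 53.0 kcal/mol. Eight of ten of the 808 steps of its class computed alike show a move between -1.4 kcal/mol and +0.4 kcal/mol, with a median of -0.4 kcal/mol: this step lies inside that span. Between B3LYP/def2-SVP and B3LYP-D3(BJ)/def2-SVP the class's median move is small, -0.4 kcal/mol: on a next step of this class computed alike it is the allowance that counts: 1.0 kcal/mol around the barrier at B3LYP/def2-SVP with the median added, as in eight of ten or more of these steps. For this step the sum is 52.8 kcal/mol and the barrier at B3LYP-D3(BJ)/def2-SVP 53.0 kcal/mol: 0.2 kcal/mol apart, within the allowance; taken as it is, the barrier at B3LYP/def2-SVP misses that at B3LYP-D3(BJ)/def2-SVP by 0.2 kcal/mol; this step is itself among the 808 steps counted.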